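As drawn, the two reactions differ at a single position. In the methylthio member the reaction is `[CH2:9]=[NH+:2][CH2-:6].CS[C:4]#[CH:3]>>CS[C:4]1=[CH:3][CH2:9][NH:2][CH2:6]1`: the carbon-nitrogen-carbon unit `[CH2:9]=[NH+:2][CH2-:6]` meets the terminal alkyne `[CH:3]#[C:4]SC`. C9 and C6 are the two carbon ends of that unit, with N2 between them. C3 is the alkyne carbon that bears hydrogen, and C4 is the alkyne carbon that bears sulfur. The other member keeps the same three-atom unit and carries the alkyne `[CH:3]#[C:4]c1ccc(OC)cc1`, where C4 bears a 4-methoxyphenyl ring. The varied group stands directly on an atom of a new bond: C6-C4 forms at C4, and C9-C3 forms at the neighbouring alkyne carbon. These two new bonds close a five-membered ring, `CS[C:4]1=[CH:3][CH2:9][NH:2][CH2:6]1` in one member and `COc1ccc([C:4]2=[CH:3][CH2:9][NH:2][CH2:6]2)cc1` in the other, with C3-C4 left as a double bond and N2-C9 dropping from a double to a single bond.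

The forecaster reasoned that the barrier would depend mainly on how well the alkyne could accept electron density from an electron-rich dipole. An aryl ring on C4 should spread that density over its conjugated system. The forecaster expected that the para methoxy group would leave this benefit intact. The forecaster argued that the sulfur lone pair would push density into the alkyne and work against the dipole. The forecaster thought that sulfur would offer weaker delocalization than the arene. It concluded that the 4-methoxyphenyl member would have the lower barrier, and it guessed a definite size for the gap.

Unless the sentence names something else, read every energy as electronic energy at ωB97M-V/def2-TZVP on geometries from B3LYP-D3(BJ)/def2-SVP in the gas phase and every barrier as measured from the separated molecules. The blind forecast that the 4-methoxyphenyl member would have the lower barrier does not hold: the barrier in electronic energy above the separated molecules at ωB97M-V/def2-TZVP//B3LYP-D3(BJ)/def2-SVP in the gas phase for the methylthio member, -2.4 kcal/mol, is lower than that for the 4-methoxyphenyl member, 2.2 kcal/mol. As for the size of the gap, the blind forecast of 2.0 kcal/mol for the gap by which the 4-methoxyphenyl member would lie below the other, both barriers taken in electronic energy above the separated molecules at ωB97M-V/def2-TZVP//B3LYP-D3(BJ)/def2-SVP in the gas phase, came out 6.6 kcal/mol too large. With the methylthio group on C4 in place of the 4-methoxyphenyl group, the barrier in electronic energy above the separated molecules at ωB97M-V/def2-TZVP//B3LYP-D3(BJ)/def2-SVP in the gas phase of the methylthio member lies 4.6 kcal/mol below that of the 4-methoxyphenyl member.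

The two transition states can now be read bond by bond. The varied group stands on C4, and the bond to ask about at that atom is C6-C4. By bond order is meant the Wiberg bond order in the IAO basis, at B3LYP-D3(BJ)/def2-SVP. The two members are about the same in the C6-C4 distance and the share of its change in bond order that C6-C4 has made, all at the transition state. Attention then moves to C9-C3, the new bond at C3. In the optimised structures, C9-C3 at the transition state of the methylthio member, 2.51 Å, is longer than that bond at the transition state of the 4-methoxyphenyl member, 2.43 Å. On the bond-order scale, the share of its change in bond order that C9-C3 has made at the transition state of the 4-methoxyphenyl member, 21%, is larger than that at the transition state of the methylthio member, 15%. Within the methylthio member, C9-C3 at the transition state of the methylthio member, 2.51 Å, is shorter than C6-C4, 2.62 Å, and C9-C3 and C6-C4 are about equally far along at the transition state of the methylthio member. For the 4-methoxyphenyl member, C9-C3 at the transition state of the 4-methoxyphenyl member, 2.43 Å, is shorter than C6-C4, 2.60 Å. As for position along the path, the transition state is early in both members.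

At the product end of the step, the reaction energy in electronic energy between the separate, relaxed molecules of the two sides at ωB97M-V/def2-TZVP//B3LYP-D3(BJ)/def2-SVP in the gas phase for the 4-methoxyphenyl member, -87.0 kcal/mol, is higher than that for the methylthio member, -89.9 kcal/mol. The level used for the geometries supplies a second pair of barriers, and there the barrier in electronic energy above the separated molecules at B3LYP-D3(BJ)/def2-SVP in the gas phase for the 4-methoxyphenyl member, -0.1 kcal/mol, is higher than that for the methylthio member, -4.4 kcal/mol.

Does the C9-C3 distance at the transition state go along with the barrier here?

In this pair the lower barrier in electronic energy above the separated molecules at ωB97M-V/def2-TZVP//B3LYP-D3(BJ)/def2-SVP in the gas phase goes with the longer C9-C3 distance at the transition state.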